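`C/[N:1]=[C:2](\c1ccc(-c2ccc(Cl)cc2)cc1)[N:7]=[N+:5]=[N-:3]`

As drawn, three things sit at the reacting atoms: a methyl group on N1, a chlorinated biphenyl group on C2, and, also on C2, the azide chain of N7, N5 and N3, in the reaction `C/[N:1]=[C:2](\c1ccc(-c2ccc(Cl)cc2)cc1)[N:7]=[N+:5]=[N-:3]>>C[n:1]1[c:2](-c2ccc(-c3ccc(Cl)cc3)cc2)[n:7][n:5][n:3]1`. As drawn, from left to right, this step is an azide-tetrazole ring closure. The reactant is an open-chain molecule. N1 and C2 share a double bond, N7 is joined to C2 by a single bond, and the azide chain continues through double bonds from N7 to N5 and from N5 to N3. N5 carries a formal positive charge, and N3, the terminal nitrogen of the chain, carries a formal negative one. The biphenyl group is attached to C2 through one benzene ring. That ring bears the second benzene ring at its para position, and the second ring bears chlorine para to the link between the two rings. The product is an isomer of the reactant: a tetrazole, a five-membered ring of four nitrogens and one carbon, drawn without formal charges. Its ring atoms run N1, C2, N7, N5, N3 and back to N1. N1-N3 is the new bond on the product side, joining the nitrogen that bears the methyl group to the terminal nitrogen of the azide chain. No connection between two atoms is gone. With the ring written in alternating bonds, N1-C2 and N7-N5 drop to single bonds and C2-N7 rises to a double bond. The geometries come from B3LYP-D3(BJ)/def2-SVP and stay the same at both levels; by reaction energy is meant the difference between the reactant and the product, each at its lowest located minimum; electronic energies in the gas phase are used throughout. At B3LYP/def2-SVP this step's reaction energy is -17.8 kcal/mol; at B3LYP-D3(BJ)/def2-SVP it is -18.1 kcal/mol: a shift of -0.3 kcal/mol. Within the class, over 401 counted steps, shifts run from -1.2 kcal/mol to -0.3 kcal/mol in eight cases of ten, with a median of -0.8 kcal/mol; among those counted, this step lies at the upper end of that span. For a further step of this class, take 0.8 kcal/mol off the value at B3LYP/def2-SVP, and the result estimates its reaction energy at B3LYP-D3(BJ)/def2-SVP, allowing 0.5 kcal/mol, that span's farthest reach from its median; that margin is on the change of level alone. This step by the rule: -17.8 kcal/mol less 0.8 kcal/mol comes to -18.6 kcal/mol; the value computed at B3LYP-D3(BJ)/def2-SVP is -18.1 kcal/mol; 0.5 kcal/mol apart, inside the margin.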